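Look at what sits on the reacting atoms in `[CH2:8]=[N+:9]=[N-:2].CC(C)(C)O[CH:1]=[C:4](C)C>>CC(C)(C)O[C@H:1]1[N:2]=[N:9][CH2:8][C:4]1(C)C`. C1 carries one hydrogen and a tert-butoxy group through oxygen, and its neighbour C4 carries two methyl groups. On the other partner, C8 is a bare methylene end and N2 is the terminal nitrogen, bonded to N9 alone. As drawn, from left to right, this step is a 1,3-dipolar cycloaddition of a diazo compound to an alkene. Which bonds must change? C8-C4 and N2-C1 form and close a five-membered ring, while C8-N9 and C4-C1 each drop to a single bond.

How high should the barrier be? The forecaster reasoned that the tert-butoxy group pushed electron density into the alkene. It concluded that the dipole and this alkene would be a mismatched pair. C4 would also become quaternary, and the forecaster expected that to add to the barrier. The lost conjugation between oxygen and alkene should add to it as well. And the energy of the whole step? The forecaster reasoned that trading a carbon-carbon pi bond and a carbon-nitrogen pi bond for two new single bonds should release energy. It expected the groups on C1 and C4 and the lost conjugation to leave the product less stabilised.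

Now the calculation. What follows is electronic energy at ωB97M-V/def2-TZVP on geometries from B3LYP-D3(BJ)/def2-SVP in the gas phase, with each barrier counted from the separated molecules, wherever nothing else is named. On that footing the step has a barrier that comes to 21.6 kcal/mol in electronic energy above the separated molecules at ωB97M-V/def2-TZVP//B3LYP-D3(BJ)/def2-SVP in the gas phase. The blind forecast of 20.0 kcal/mol for the barrier in electronic energy above the separated molecules at ωB97M-V/def2-TZVP//B3LYP-D3(BJ)/def2-SVP in the gas phase came out 1.6 kcal/mol too low, which counts as a hit.

What happens once you leave the bare electronic energy? Next on the ladder stands a barrier that comes to 23.4 kcal/mol in electronic energy with zero-point energy above the separated molecules at ωB97M-V/def2-TZVP//B3LYP-D3(BJ)/def2-SVP in the gas phase. Enthalpy gives a barrier that comes to 22.5 kcal/mol in enthalpy above the separated molecules at ωB97M-V/def2-TZVP//B3LYP-D3(BJ)/def2-SVP in the gas phase. Free energy brings you to a barrier that comes to 35.5 kcal/mol in free energy (harmonic, 1 atm) above the separated molecules at ωB97M-V/def2-TZVP//B3LYP-D3(BJ)/def2-SVP in the gas phase. The treatment after Grimme gives each vibration an entropy between that of a harmonic oscillator and that of a free rotor, the softer the vibration the closer to the rotor, while zero-point energy and enthalpy stay harmonic. With that treatment you reach a barrier that comes to 35.7 kcal/mol in free energy (low modes after Grimme, 1 atm) above the separated molecules at ωB97M-V/def2-TZVP//B3LYP-D3(BJ)/def2-SVP in the gas phase. Change the standard state and you find a barrier that comes to 33.7 kcal/mol in free energy (harmonic, 1 M) above the separated molecules at ωB97M-V/def2-TZVP//B3LYP-D3(BJ)/def2-SVP in the gas phase. The low modes on that same standard state give a barrier that comes to 33.8 kcal/mol in free energy (low modes after Grimme, 1 M) above the separated molecules at ωB97M-V/def2-TZVP//B3LYP-D3(BJ)/def2-SVP in the gas phase.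

From where have you been counting? All of these start at the separated molecules. The complex of the two partners is the other zero, and from it the calculation finds a barrier that comes to 26.7 kcal/mol in electronic energy above the complex of the two partners at ωB97M-V/def2-TZVP//B3LYP-D3(BJ)/def2-SVP in the gas phase. In free energy, that zero gives a barrier that comes to 30.7 kcal/mol in free energy (harmonic, 1 M) above the complex of the two partners at ωB97M-V/def2-TZVP//B3LYP-D3(BJ)/def2-SVP in the gas phase.

Where does the step lead? The step has a reaction energy of -38.1 kcal/mol in electronic energy between the separate, relaxed molecules of the two sides at ωB97M-V/def2-TZVP//B3LYP-D3(BJ)/def2-SVP in the gas phase. The blind forecast of -33.0 kcal/mol for the reaction energy in electronic energy between the separate, relaxed molecules of the two sides at ωB97M-V/def2-TZVP//B3LYP-D3(BJ)/def2-SVP in the gas phase came out 5.1 kcal/mol too high. The path has a reaction energy of -32.2 kcal/mol in electronic energy between the minima at the two ends of the path at ωB97M-V/def2-TZVP//B3LYP-D3(BJ)/def2-SVP in the gas phase. It also has a reaction energy of -23.8 kcal/mol in electronic energy between the minima at the two ends of the path at B3LYP-D3(BJ)/def2-SVP in the gas phase.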